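`Clc1ccccc1[N+:6]#[C-:11].CS[c:2]1[n:3][n:8][c:9](SC)[n:1][n:5]1`

Let me start with what is drawn. The isocyanide carbon C11 is terminal, and its only neighbour is N6. N6 carries the ortho-chlorophenyl ring. The tetrazine is a six-membered ring. C2 and C9 sit opposite each other in it. Each of them bears a methylthio group, and both ring neighbours of each are nitrogens.

Here is the step: `Clc1ccccc1[N+:6]#[C-:11].CS[c:2]1[n:3][n:8][c:9](SC)[n:1][n:5]1>>CS[C@@:2]12[C:11](=[N:6]c3ccccc3Cl)[C@@:9](SC)([N:8]=[N:3]1)[N:1]=[N:5]2`.

The step drawn here, read from left to right, is a [4+1] cycloaddition of an isocyanide to a 1,2,4,5-tetrazine.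

Now the bonds. C11-C2 forms and C11-C9 forms, so C11 bridges the ring. C2 and C9 each end with four single bonds. N5-N1 and N8-N3 rise to double bonds. C2-N5, C2-N3, N1-C9 and C9-N8 drop to single bonds. C11-N6 drops to a double bond. I can read all of that without any energy.

What should it cost? The forecaster pictured the tetrazine as a strongly electron-poor acceptor for the isocyanide carbon. It reasoned that the two methylthio groups would temper that acceptor character. The forecaster thought that dearomatising the ring would cost little. It also reasoned that two strong new bonds would replace one component of the triple bond. The forecaster expected the bicyclic product to hold back part of that gain. One would then expect a moderate barrier and a clearly downhill reaction.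

Time to commit to numbers. Unless something else is named, barriers are counted from the separated molecules and given in electronic energy, in the gas phase, at ωB97M-V/def2-TZVP//B3LYP-D3(BJ)/def2-SVP.

How high is the climb? The calculation gives a barrier of 18.6 kcal/mol above the separated molecules, in electronic energy at ωB97M-V/def2-TZVP//B3LYP-D3(BJ)/def2-SVP in the gas phase.

On that climb, the blind forecast of 18.0 kcal/mol for the barrier in electronic energy above the separated molecules at ωB97M-V/def2-TZVP//B3LYP-D3(BJ)/def2-SVP in the gas phase was 0.6 kcal/mol too low, which counts as a hit.

I keep the geometries and change the method. The barrier in electronic energy above the separated molecules in the gas phase, always with the saddle point and the minima on both sides as optimised at B3LYP-D3(BJ)/def2-SVP, comes to 14.1 kcal/mol at B3LYP-D3(BJ)/def2-SVP, 16.6 kcal/mol at M06-2X/6-311+G(d,p), 12.5 kcal/mol at PBE0-D3(BJ)/def2-TZVP, 16.4 kcal/mol at ωB97X-D/def2-SVP and 18.6 kcal/mol at ωB97M-V/def2-TZVP.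

I take the methods one at a time against the geometry's own level. Set against B3LYP-D3(BJ)/def2-SVP, M06-2X/6-311+G(d,p)//B3LYP-D3(BJ)/def2-SVP raises the barrier, counted from the separated molecules, by 2.5 kcal/mol; both barriers are in electronic energy in the gas phase. Next, set against B3LYP-D3(BJ)/def2-SVP, PBE0-D3(BJ)/def2-TZVP//B3LYP-D3(BJ)/def2-SVP lowers the barrier, counted from the separated molecules, by 1.6 kcal/mol; both barriers are in electronic energy in the gas phase. Then, set against B3LYP-D3(BJ)/def2-SVP, ωB97X-D/def2-SVP//B3LYP-D3(BJ)/def2-SVP raises the barrier, counted from the separated molecules, by 2.3 kcal/mol; both barriers are in electronic energy in the gas phase.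

Where does the step lead? The path closes with a reaction energy of 4.8 kcal/mol between the minima at the two ends of the path, in electronic energy at ωB97M-V/def2-TZVP//B3LYP-D3(BJ)/def2-SVP in the gas phase. I also get a reaction energy of 11.5 kcal/mol between the minima at the two ends of the path, in electronic energy at B3LYP-D3(BJ)/def2-SVP in the gas phase. Finally I take a reaction energy of -4.4 kcal/mol between the separate, relaxed molecules of the two sides, in electronic energy at ωB97M-V/def2-TZVP//B3LYP-D3(BJ)/def2-SVP in the gas phase.

The blind forecast of -22.0 kcal/mol for the reaction energy in electronic energy between the separate, relaxed molecules of the two sides at ωB97M-V/def2-TZVP//B3LYP-D3(BJ)/def2-SVP in the gas phase was 17.6 kcal/mol too low.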